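In the reactant of `C1CC1[C:3](/[CH:6]=[CH:2]\[CH:1]=[CH2:4])=[O:5]>>C1CC1[C:3]1=[CH:6][CH:2]=[CH:1][CH2:4][O:5]1`, a cyclopropyl group sits on the carbonyl carbon C3, and the carbonyl oxygen O5 is one end of the bond that forms; the other end is C4, the terminal methylene carbon of the chain. As drawn, from left to right, this step is a 6 pi electrocyclic ring closure. The reactant is an open-chain ketone: C3 also carries a dienyl chain that runs C6, C2, C1, C4, with double bonds C6-C2 and C1-C4, and C3 and C1 stand cis across C6-C2. The product is a six-membered ring of O5, C3, C6, C2, C1 and C4, with its double bonds at C3-C6 and C1-C2. The one new bond is C4-O5, which closes the ring, and no bond is lost outright. C3-O5 drops to a single bond, C6-C3 rises to a double bond, C2-C6 drops to a single bond, C1-C2 rises to a double bond, and C4-C1 drops to a single bond. The comparison is of electronic energies in the gas phase; the two levels differ in how the energy is computed, not in the structures: the geometries are those of B3LYP-D3(BJ)/def2-SVP; reaction energies are differences between the reactant and the product, each at its lowest located minimum. This step's reaction energy is 1.7 kcal/mol at B3LYP-D3(BJ)/def2-SVP and 4.0 kcal/mol at B3LYP-D3(BJ)/def2-TZVP; that is a shift of +2.3 kcal/mol. For this class (178 counted steps), the shift has its median at +2.9 kcal/mol; +2.0 kcal/mol to +3.5 kcal/mol holds eight of ten; this step is among those counted and lies inside that span. With a further step of this class in hand, add 2.9 kcal/mol to its reaction energy at B3LYP-D3(BJ)/def2-SVP to estimate the one at B3LYP-D3(BJ)/def2-TZVP, allowing 0.9 kcal/mol, as far as that span reaches from the median; it is the shift's spread that the margin measures: how near either level comes to the true value is another matter. On this step: 1.7 kcal/mol plus 2.9 kcal/mol gives 4.6 kcal/mol, where B3LYP-D3(BJ)/def2-TZVP gives 4.0 kcal/mol, a gap of 0.6 kcal/mol, inside the margin.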